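`COC(=O)[C:1]1=[C:8](OC(C)=O)[N:4](C)[C:5](=[O:2])[C:9]1=[O:7]>>COC(=O)[C:1](/[C:8](OC(C)=O)=[N:4]/C)=[C:9]=[O:7].[C-:5]#[O+:2]`

`COC(=O)[C:1]1=[C:8](c2ccccc2F)[N:4](C)[C:5](=[O:2])[C:9]1=[O:7]>>COC(=O)[C:1](/[C:8](c1ccccc1F)=[N:4]/C)=[C:9]=[O:7].[C-:5]#[O+:2]`

Read from left to right, both reactions drawn here are of one class: each is a loss of carbon monoxide from a pyrrole-2,3-dione to an imidoylketene.

Both reactions start from a five-membered ring of four carbons and one nitrogen. In each reactant the ring runs through C1, C8, N4, C5 and C9, with C9 bonded back to C1. C1 and C8 share the double bond of the ring. C1 bears the methyl ester group and N4 a methyl group, while C5 and C9 are neighbouring carbonyl carbons, with O2 on C5 and O7 on C9. In the acetoxy member and the 2-fluorophenyl member alike, two bonds break: N4-C5 and C5-C9. C5 leaves the ring with O2 as carbon monoxide. No bond forms between atoms that were unbonded in the reactant. N4-C8 rises to a double bond, C1-C8 drops to a single bond, C9-C1 rises to a double bond, and C5-O2 rises to a triple bond. The one group that is changed sits on C8. The acetoxy member has an acetoxy group, bonded to C8 through oxygen. The 2-fluorophenyl member has a benzene ring, bonded to C8 through carbon, with fluorine on the ring carbon next to that point of attachment. C8 is an end of neither broken bond, and it is bonded to N4, an end of N4-C5. Each reaction gives carbon monoxide and an open-chain imidoylketene, in which the changed group remains on C8 and C1 carries the methyl ester group.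

The numbers compared are barriers at B3LYP-D3(BJ)/def2-SVP in the gas phase; a gap is called only where it is larger than 1.0 kcal/mol; both kinds of energy are computed on one set of geometries, optimised at B3LYP-D3(BJ)/def2-SVP, with the harmonic frequencies from there; for either member a barrier is the height above the reactant at its lowest located minimum; a free energy here means 298.15 K and an ideal gas at 1 atm for every molecule. In electronic energy, the acetoxy member has a barrier of 42.4 kcal/mol and the 2-fluorophenyl member one of 45.4 kcal/mol: the two lie 3.0 kcal/mol apart, and the acetoxy member has the lower barrier. In free energy the barrier is 37.9 kcal/mol for the acetoxy member and 41.1 kcal/mol for the 2-fluorophenyl member: the two lie 3.2 kcal/mol apart, and the acetoxy member has the lower barrier. With the change of the kind of energy the acetoxy member's barrier moves by -4.5 kcal/mol and the 2-fluorophenyl member's by -4.3 kcal/mol; the 2-fluorophenyl member's barrier less the acetoxy member's makes a gap of +3.0 kcal/mol before the change and of +3.2 kcal/mol after, a move of 0.2 kcal/mol. For the 218 pairs counted in this class, which 155 reactions make up, barriers move by 4.6 kcal/mol in the median, gaps by 0.3 kcal/mol, each taken without its sign; in eight of ten pairs the gap moves by 0.7 kcal/mol at most; 152 of the pairs have a gap that is called in electronic energy: in free energy the order is kept in 146 of these, turned round in none and too close to call in 6; the count takes in this pair too. If a further pair of this class is in question, the gap in electronic energy carries over to free energy as it is, within 0.7 kcal/mol in eight cases of ten; a barrier by itself moves by 4.6 kcal/mol in the median, at least twice as far as a gap (0.3 kcal/mol); these numbers leave aside how near the harmonic treatment comes to the truth. The gap of this pair moves by 0.2 kcal/mol, which lies within the 0.7 kcal/mol that covers eight cases of ten; the pair's order holds: the acetoxy member has the lower barrier in electronic energy and in free energy.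

How often such an estimate holds was counted on some computed cases of the class; for further cases it may hold less often.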